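`CS(=O)(=O)[N:3]=[N+:8]=[N-:9].CC(=O)[C:5](C)=[CH2:6]`

What happens, bond by bond, when these two molecules meet, and what does it cost?

Start with the ring of five atoms in which the bonds change: N3, N8, N9, C5 and C6, as drawn in `CS(=O)(=O)[N:3]=[N+:8]=[N-:9].CC(=O)[C:5](C)=[CH2:6]>>CC(=O)[C@@:5]1(C)[N:9]=[N:8][N:3](S(C)(=O)=O)[CH2:6]1`. The step drawn here, read from left to right, is a 1,3-dipolar cycloaddition of an azide to an alkene. Partner A is `CS(=O)(=O)[N:3]=[N+:8]=[N-:9]`, which bears N3, N8 and N9, and partner B is `[CH2:6]=[C:5](C)C(C)=O`, which bears C5 and C6.

Read the drawing around that ring. Two bonds form, N3-C6 and N9-C5. C6-C5 drops to a single bond, and N3-N8 drops to a single bond as well. N3 bears the methylsulfonyl group; C5 bears a methyl group and an acetyl group; C6 is a methylene end carrying two hydrogens. Three things are open now. How long are the new bonds at the saddle point? How far has each one come? And where between the two ends of the path does that point lie?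

Take the lengths. The optimised structure has 2.05 Å for N3-C6 and 2.28 Å for N9-C5 at the transition state. The finished ring has N3-C6 at 1.47 Å at the product end of the path and N9-C5 at 1.51 Å.

Lengths are one measure, and bond orders are a second. Bond orders are Wiberg bond orders in the IAO basis and charges are IAO charges, at B3LYP-D3(BJ)/def2-SVP. In the calculation, the same structure carries a bond order of 0.39 for N3-C6 at the transition state and a bond order of 0.28 for N9-C5. Of the two bonds drawn double on the left, it keeps a bond order of 1.47 for C6-C5 and a bond order of 1.38 for N3-N8. As for progress, N3-C6 has made 40% of its change in bond order, and N9-C5 has made 30% of its change in bond order. The two forming bonds have made 35% of their change in bond order on average, and this is an early transition state. Along the path the bonds change in one stage.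

Now the climb: how high is it? The level is ωB97M-V/def2-TZVP//B3LYP-D3(BJ)/def2-SVP in the gas phase, the energies are given in electronic energy and a barrier is counted from the complex of the two partners, unless something else is named. For this step the calculation finds an 18.7 kcal/mol barrier at ωB97M-V/def2-TZVP//B3LYP-D3(BJ)/def2-SVP in the gas phase, in electronic energy, above the complex of the two partners.

Which partner gives electrons on the way up? In the computed structure, partner B has given up 0.03 e of charge at the transition state, and partner A has taken up 0.03 e of charge at the transition state. Turning to the frontier orbitals, the gap from the HOMO of partner B to the LUMO of partner A at B3LYP-D3(BJ)/def2-SVP, 4.7 eV, is smaller than the gap from the HOMO of partner A to the LUMO of partner B at B3LYP-D3(BJ)/def2-SVP, 6.7 eV.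

What does it take to bend each partner into shape? The electronic distortion energy of partner B at B3LYP-D3(BJ)/def2-SVP in the gas phase, 8.7 kcal/mol, is smaller than that of partner A, 24.7 kcal/mol. Once they are bent, the partners meet with an electronic interaction energy of -24.0 kcal/mol between the two distorted partners at the transition state at B3LYP-D3(BJ)/def2-SVP in the gas phase.

Where does the step end? The ring closes with a reaction energy of -26.2 kcal/mol at ωB97M-V/def2-TZVP//B3LYP-D3(BJ)/def2-SVP in the gas phase, in electronic energy, between the minima at the two ends of the path.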